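A: How high is the barrier for this step?

B: Start from the drawing, a ruthenium hydride beside a ketone: `CCSC(=S)SC[C:1](c1cccc2c1OCCO2)=[O:6].[RuH:4]<-1<-2<-3<-4<-56(<-[NH2:3]CC[N]6S(=O)(C)=O)<-[c]6([cH]1[cH]5[c]2(C(C)C)[cH]3[cH]46)C>>CCSC(=S)SC[C@H:1](c1cccc2c1OCCO2)[OH:6].[Ru:4]1<-2<-3<-4<-5<-6(<-[c]7([cH]6[cH]2[c]5(C(C)C)[cH]3[cH]47)C)[N](S(=O)(=O)C)CC[NH:3]1`

A: Where do the structures and figures for it come from?

B: OrbMol v2 (a neural network potential) gave energies and geometries.

A: What sits on the metal?

B: In the starting complex Ru4 bears cymene and a mesylated ethylenediamine. Ru4 also carries H4, and the amine nitrogen N3 carries H3.

A: And the ketone?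

B: Its carbonyl carbon C1 holds O6, a benzodioxane ring and a methylene that leads to a trithiocarbonate ester.

A: What happens between these partners?

B: The drawing shows a transfer of two hydrogens, one from ruthenium and one from nitrogen, to a carbonyl group. By the drawing, C1-H4 and O6-H3 form while Ru4-H4 and N3-H3 break. The drawn product is a secondary alcohol.

A: Do the partners part along the way?

B: The two drawn molecules lie together as a single complex at the start and at the end.

A: Which face of the ketone meets the metal?

B: The aromatic ring on C1 points away from the ring ligand of Ru4, and the opposite arrangement was not computed.

A: What is the shape in the starting form and in the final form?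

B: No bond lengths are given for the start and the end, as too few were checked.

A: And at the transition state?

B: C1-H4 measures 1.22 Å at the top of the barrier, and Ru4-H4 is 1.92 Å at the top of the barrier. N3-H3 is 1.14 Å at the top of the barrier, and at the top of the barrier O6-H3 reads 1.38 Å. O6-C1 is 1.32 Å at the top of the barrier, and Ru4-N3 stands at 2.09 Å at the top of the barrier. At the top of the barrier the angle Ru4-H4-C1 comes to 151°, and the angle N3-H3-O6 measures 165° at the top of the barrier.

A: Do the two hydrogens travel together?

B: The hydride still bridges metal and carbon at the transition state, nearer to carbon, while the proton is on the move. A stop on the way, at an ion pair in which only the hydride has moved, is not ruled out by this method, and it would mean a second saddle point.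

A: Now the energies, please. How were they obtained?

B: OrbMol v2 aims to copy ωB97M-V/def2-TZVPD, and a small network taught at this level on similar steps corrected the electronic energies. Electronic energies include no zero-point energy, and a hydrogen moves in this step.

A: Then back to my question: how high is it?

B: Numbers mean gas-phase electronic energy, counted from the starting form. The two hydrogens cross an 18.6 kcal/mol barrier. Only one starting arrangement and conformer of the partners was followed.

A: Where does the step finish?

B: The step ends 3.7 kcal/mol above its start.

A: And the rest of the cycle?

B: Only this step of the cycle was calculated.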